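Bonds to make in `O=[N+]([O-])c1cccc([C:5]#[N+:4][S-:6])c1.C[C:8]#[C:2]Br>>C[c:8]1[s:6][n:4][c:5](-c2cccc([N+](=O)[O-])c2)[c:2]1Br`: C5-C2 and S6-C8, two new sigma bonds. Bonds to take down from triple: C5-N4 and C2-C8. As drawn, from left to right, this step is a 1,3-dipolar cycloaddition of a nitrile sulfide to an alkyne.

Now the partners, one at a time. The nitrile sulfide is `O=[N+]([O-])c1cccc([C:5]#[N+:4][S-:6])c1`. Its reacting chain runs C5, N4, S6: C5 is triple-bonded to N4, N4 carries the formal plus charge and is bonded to S6, and S6 carries the formal minus charge. Beyond N4, the one substituent on C5 is an aryl ring, a benzene ring with a nitro group meta to C5, so one ring carbon lies between the two points of attachment. The nitro group has formal charges of its own, and none of its bonds is on the list of changes.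

The alkyne is `C[C:8]#[C:2]Br`. C8 bears a methyl group and C2 bears a bromine atom, so the two ends differ and two pairings with the nitrile sulfide can be drawn. The pairing here joins the aryl-bearing carbon C5 to the bromine-bearing carbon C2, and the sulfur S6 to the methyl-bearing carbon C8. Nothing breaks outright in this step: both partners stay whole and are joined at both ends.

The product `C[c:8]1[s:6][n:4][c:5](-c2cccc([N+](=O)[O-])c2)[c:2]1Br` holds a new five-membered isothiazole ring, with the aryl ring attached to it. C5 bears the aryl ring, C2 the bromine and C8 the methyl group, while S6 is now bonded to both N4 and C8. The formal charges on N4 and S6 are gone. Written with alternating bonds, the ring has C5-N4 and C2-C8 as double bonds.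

Geometries from B3LYP-D3(BJ)/def2-SVP; on them electronic energies in the gas phase, barriers from the separated molecules. +1.9 kcal/mol: by so much this step's barrier moves from B3LYP-D3(BJ)/def2-SVP, 8.4 kcal/mol, to B3LYP-D3(BJ)/def2-TZVP, 10.3 kcal/mol. That move has a median of +2.4 kcal/mol in its class (298 steps computed alike) and runs from +1.8 kcal/mol to +3.4 kcal/mol in eight of ten: this step lies inside that span. The barrier at B3LYP-D3(BJ)/def2-SVP with the class's median added came within 1.0 kcal/mol of the barrier at B3LYP-D3(BJ)/def2-TZVP in eight of ten or more of these steps: allow for as much on a next step of the class. On this step itself 8.4 kcal/mol with the median added gives 10.8 kcal/mol, 0.5 kcal/mol from the 10.3 kcal/mol at B3LYP-D3(BJ)/def2-TZVP: within that allowance.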